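Which bonds are new and which are gone in the step `O=C[C:9]1([C:1](=O)[N:7]=[N+:6]=[N-:8])CC1>>[N:8]#[N:6].O=C[C:9]1([N:7]=[C:1]=O)CC1`, and what sits at its reacting atoms?

C9 carries a formyl group and the carbonyl carbon C1, and C1 carries a doubly bonded oxygen and the azide chain through N7. As drawn, from left to right, this step is a Curtius rearrangement. The reactant `[N-:8]=[N+:6]=[N:7][C:1](=O)[C:9]1(C=O)CC1` is an acyl azide that holds a three-membered carbon ring. C9 is the ring atom bearing both substituents, and its two ring neighbours are methylene carbons. The azide chain runs N7, N6, N8, drawn with a positive formal charge on N6 and a negative one on N8.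

Two molecules stand on the product side. One is dinitrogen, `[N:8]#[N:6]`, made of N8 and N6. The other is the isocyanate `O=[C:1]=[N:7][C:9]1(C=O)CC1`, in which N7 is bonded to C9 and C1, and C1 also holds its oxygen by a double bond. Neither product carries a formal charge. C9-N7 is the new bond. C9-C1 breaks, and N7-N6 breaks. C1-N7 rises to a double bond. N6-N8, drawn double in the azide, is the triple bond of dinitrogen.

One set of geometries, optimised at B3LYP-D3(BJ)/def2-SVP, serves both levels; by reaction energy is meant the difference between the separate, relaxed molecules of the two sides; the comparison is of electronic energies in the gas phase. For this step the calculation gives a reaction energy of -43.1 kcal/mol at B3LYP-D3(BJ)/def2-SVP and of -48.1 kcal/mol at B3LYP-D3(BJ)/def2-TZVP: a shift of -5.0 kcal/mol. For this class (224 counted steps), the median shift is -4.8 kcal/mol and eight of ten fall between -5.4 kcal/mol and -4.5 kcal/mol; this step, one of those counted, lies inside that span. Given a further step of the class, the reaction energy at B3LYP-D3(BJ)/def2-TZVP is estimated as the one at B3LYP-D3(BJ)/def2-SVP less 4.8 kcal/mol, allowing 0.6 kcal/mol, as far as that span reaches from the median; it is the shift's spread that the margin measures: how near either level comes to the true value is another matter. Worked on this step, -43.1 kcal/mol less 4.8 kcal/mol makes -47.9 kcal/mol; the value computed at B3LYP-D3(BJ)/def2-TZVP is -48.1 kcal/mol; 0.2 kcal/mol apart, inside the margin.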